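Let us begin with what the forecaster would have on the board: the structures, the bonds that change, the level, the medium and the question, and none of the numbers of the calculation. What we draw for it is `O=c1o[cH:8][c:1](C(F)(F)F)[cH:5][cH:7]1.c1ccc([C:3]#[CH:2])nc1>>O=C1O[C@@H:8]2[C:1](C(F)(F)F)=[CH:5][C@H:7]1[CH:2]=[C:3]2c1ccccn1`. As drawn, from left to right, this step is a Diels-Alder reaction of a 2-pyrone with an alkyne. Partner A is `O=c1[cH:7][cH:5][c:1](C(F)(F)F)[cH:8]o1`, which bears C1, C5, C7 and C8, and partner B is `[CH:2]#[C:3]c1ccccn1`, which bears C2 and C3.

Read the drawing with us. The ring of partner A holds six atoms: the ring oxygen, the carbonyl carbon, C7, C5, C1 and C8. C8 is bonded to the ring oxygen, C7 to the carbonyl carbon, and C1 bears the trifluoromethyl group. In partner B, C3 bears the pyridine ring and C2 is the bare terminal carbon of the alkyne. C7-C2 forms, C8-C3 forms, and the lactone group stays in place as a bridge between C7 and C8. In the drawn product C1 and C5 share a double bond, and C2 and C3 share another.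

The forecaster reasoned that the pyrone ring would have to bend out of plane and give up its delocalisation. It thought that the linear alkyne would have to bend as well, and it expected the barrier to stand above those of typical activated diene-alkene additions. The forecaster mistook C8 for the electron-rich end of the diene and C7 for the electron-poor end, when in this pyrone the reverse is true. From that premise it argued that C8 should pair with C3 and C7 with C2. It expected the need to bend the substituted end of the alkyne to slow C8-C3, so it guessed C7-C2 to be the shorter bond and C8-C3 the longer one. The forecaster reasoned that a strongly exothermic step with a bicyclic framework only partly built would have a transition state at a central position.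

Now we turn to the calculation, which locates a saddle point with a single imaginary frequency of 479i cm-1. We look at the bond between C7 and C2. The optimised structure has a C7-C2 distance of 2.27 Å at the transition state, and the forecast of 2.18 Å for C7-C2 is 0.09 Å shorter than the calculated value and counts as a hit. For the bond between C8 and C3 we find a C8-C3 distance of 2.18 Å, and the forecast of 2.32 Å for C8-C3 is 0.14 Å longer than the calculated value and counts as a hit. C7-C2 at the transition state, 2.27 Å, is longer than C8-C3, 2.18 Å. The forecaster's guess that C7-C2 would be the shorter bond does not hold. For scale we write beside them a C7-C2 distance of 1.52 Å at the product end of the path and a C8-C3 distance of 1.53 Å.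

Next we ask what it costs to reach that structure. Energies are given in electronic energy at ωB97M-V/def2-TZVP//B3LYP-D3(BJ)/def2-SVP in the gas phase, unless something else is named, and a barrier is counted from the separated molecules. On the orbitals of the two partners, the gap from the HOMO of partner B to the LUMO of partner A at B3LYP-D3(BJ)/def2-SVP, 4.5 eV, is smaller than the gap from the HOMO of partner A to the LUMO of partner B at B3LYP-D3(BJ)/def2-SVP, 5.9 eV. Each partner pays for its new shape, and the electronic distortion energy of partner A at B3LYP-D3(BJ)/def2-SVP in the gas phase, 19.5 kcal/mol, is larger than that of partner B, 14.5 kcal/mol. Against that stands an electronic interaction energy of -19.9 kcal/mol between the two distorted partners at the transition state at B3LYP-D3(BJ)/def2-SVP in the gas phase. The 19.5 kcal/mol of electronic energy to distort partner A, the 14.5 kcal/mol of electronic energy to distort partner B and the electronic interaction energy of -19.9 kcal/mol between them add up to the barrier of 14.1 kcal/mol in electronic energy above the separated molecules at B3LYP-D3(BJ)/def2-SVP in the gas phase. The height we care about on this board is a barrier in electronic energy above the separated molecules at ωB97M-V/def2-TZVP//B3LYP-D3(BJ)/def2-SVP in the gas phase that comes to 19.6 kcal/mol. The blind forecast of 27.0 kcal/mol for the barrier in electronic energy above the separated molecules at ωB97M-V/def2-TZVP//B3LYP-D3(BJ)/def2-SVP in the gas phase lies 7.4 kcal/mol over the calculated value. The step as a whole comes to a -44.3 kcal/mol reaction energy in electronic energy between the separate, relaxed molecules of the two sides at ωB97M-V/def2-TZVP//B3LYP-D3(BJ)/def2-SVP in the gas phase.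

How far have the bonds come at the saddle point? The charges are IAO charges and the bond orders are of Wiberg's kind, in the IAO basis, at B3LYP-D3(BJ)/def2-SVP. Along the path the bonds change in one stage. The two new bonds stand at a C7-C2 bond order of 0.32 at the transition state and a C8-C3 bond order of 0.33. In the ring of partner A we write a C5-C1 bond order of 1.41, a C7-C5 bond order of 1.41 and a C1-C8 bond order of 1.33. Between the alkyne carbons we have a C2-C3 bond order of 2.39. C7-C2 has covered 32% of the way to its product bond order, and C8-C3 has covered 34% of the way to its product bond order. The two forming bonds have made 33% of their change in bond order on average. The blind forecast that the transition state would be central does not hold: this is an early transition state.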